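What the forecaster had is what stands on our board now: the structures, the bonds that change, the level, the medium and the question asked. It saw no number of the calculation, and for the moment neither do we. So let us read the drawing the way it had to. Here is the step as drawn: `C1CC([C@@H]2C[C@@H:9]3[CH:3]=[N:4][C@H:7]2[N:8]=[N:2]3)C1>>C1CC([C@@H]2C[CH:9]=[CH:3][N:4]=[CH:7]2)C1.[N:2]#[N:8]`.

As drawn, from left to right, this step is a retro-Diels-Alder loss of dinitrogen from the bicyclic adduct of an azine and an alkene.

We start on the left of the arrow. N2 and N8 share a double bond, and that azo unit bridges C9 and C7. C3 is double bonded to N4, C3 is bonded to C9, and N4 is bonded to C7. A second path between C9 and C7 runs through a methylene carbon and a carbon that bears the cyclobutyl group. On the right of the arrow stand a six-membered ring carrying that same cyclobutyl group and a molecule of dinitrogen. Two bonds must break, C9-N2 and N8-C7. C9-C3 rises to a double bond, N4-C3 drops to a single bond and C7-N4 rises to a double bond, so N2 and N8 leave as dinitrogen.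

Now the forecaster's reasoning, which we write on the left of the board. The forecaster reasoned that the very strong triple bond of dinitrogen would make the fragmentation strongly exergonic. It expected the transition state to sit early on that account, with both breaking bonds only moderately stretched. The forecaster reasoned too that free energy would count the incipient release of a small molecule, and that this should help to keep the barrier down. The forecaster judged the two lengths from the neighbours of C7 and C9. The forecaster pictured the lone pair of N4 donating into the electron deficiency developing at C7 during the lengthening of N8-C7. C9 should get no such assistance, so N8-C7 should be the more stretched of the two at the transition state, and C9-N2 should stay the shorter.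

Now we open the calculation and take the geometry slowly, one breaking bond at a time. The calculation has C9-N2 at 1.51 Å at the reactant end of the path and C9-N2 at 1.87 Å at the transition state. The forecast of 2.02 Å for C9-N2 was 0.15 Å too long, which counts as a hit.

We move across the molecule to the other breaking bond. The optimised structures have N8-C7 at 1.51 Å at the reactant end of the path and N8-C7 at 1.79 Å at the transition state. The forecast of 2.22 Å for N8-C7 was 0.43 Å too long. Side by side, C9-N2 at the transition state, 1.87 Å, is longer than N8-C7, 1.79 Å. The blind forecast that N8-C7 would be the more stretched of the two does not hold.

Lengths tell us part of the story, and we want the bond orders next. A word on the scale first: the bond orders are of Wiberg's kind, in the IAO basis and the charges are IAO charges, at B3LYP-D3(BJ)/def2-SVP. The bond order of C9-N2 at the transition state, 0.55, and that of N8-C7, 0.59, are about the same.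

How far has each breaking bond come? C9-N2 has made 41% of its change in bond order at the transition state, and N8-C7 has made 37% of its change in bond order. The two breaking bonds have made 39% of their change in bond order on average. The blind forecast that the transition state would be early holds: the saddle point is early. C9-N2 and N8-C7 are about equally far along at the transition state, with a synchronicity of 0.94 at the transition state.

We look around the ring next and find a bond order of 1.26 for C9-C3 at the transition state and a bond order of 1.27 for C7-N4. Beside them stand a bond order of 1.57 for N4-C3 and a bond order of 2.34 for N2-N8.

The path has a single stage.

That leaves the height of the climb, which we kept for the end of the board. Unless something else is named, an energy here is a free energy (low modes after Grimme, 1 M) at ωB97M-V/def2-TZVP on geometries from B3LYP-D3(BJ)/def2-SVP in the gas phase and a barrier is counted from the reactant at its lowest located minimum. For the step as a whole the calculation places a reaction energy of -46.5 kcal/mol at ωB97M-V/def2-TZVP//B3LYP-D3(BJ)/def2-SVP in the gas phase, in free energy (low modes after Grimme, 1 M), between the separate, relaxed molecules of the two sides. The climb comes out as a 9.1 kcal/mol barrier at ωB97M-V/def2-TZVP//B3LYP-D3(BJ)/def2-SVP in the gas phase, in free energy (low modes after Grimme, 1 M), above the reactant at its lowest located minimum. The blind forecast of 24.0 kcal/mol for the barrier in free energy (low modes after Grimme, 1 M) above the reactant at its lowest located minimum at ωB97M-V/def2-TZVP//B3LYP-D3(BJ)/def2-SVP in the gas phase was 14.9 kcal/mol too high.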